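`Fc1ccc([C:5]#[N+:4][O-:6])cc1.COC[C:2]#[CH:9]>>COC[c:2]1[c:5](-c2ccc(F)cc2)[n:4][o:6][cH:9]1`

`Fc1ccc([C:5]#[N+:4][O-:6])cc1.FC(F)(F)[C:2]#[CH:9]>>Fc1ccc(-[c:5]2[n:4][o:6][cH:9][c:2]2C(F)(F)F)cc1`

The two reactions drawn here belong to one class: read from left to right, each is a 1,3-dipolar cycloaddition of a nitrile oxide to an alkyne.

The methoxymethyl member and the trifluoromethyl member share one nitrile oxide: a fluorophenyl ring, with the fluorine para to the point of attachment, is joined to C5, and the chain continues through N4 to O6. C5-N4 is drawn as a triple bond, with a positive formal charge on N4 and a negative formal charge on O6. The alkyne is terminal in both members: C9 carries a hydrogen and is joined to C2 by a triple bond. Two bonds form in each reaction, C5-C2 and O6-C9, and no bond breaks as drawn. These new bonds link the two ends of the chain to the two alkyne carbons, so a ring of five atoms closes: C2, C5, N4, O6 and C9. C5-N4 and C2-C9 are drawn as ring bonds in the product, and the formal charges are gone. One group differs, and it sits on C2, an atom that gains a bond. In the methoxymethyl member, C2 carries a methylene carbon bonded to an oxygen that bears a methyl group. In the trifluoromethyl member, C2 carries a carbon with three fluorines. The products are isoxazoles: C5 bears the fluorophenyl ring, C9 bears the hydrogen, and C2, the ring atom between them, bears the group that differs.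

The barriers are given at B3LYP-D3(BJ)/def2-SVP, in the gas phase, all of them; both members' barriers are counted from the separated molecules; the geometries come from B3LYP-D3(BJ)/def2-SVP for both kinds of energy, the harmonic frequencies from the same level; no lower barrier is named where the two lie within 1.0 kcal/mol; a free energy here means 298.15 K and an ideal gas at 1 atm for every molecule; at the saddle point the two molecules move as one: of two molecules' translation and rotation only one molecule's is left, and the free energy counts that loss where the electronic energy does not.

For the methoxymethyl member the barrier in electronic energy is 9.7 kcal/mol, for the trifluoromethyl member it is 6.7 kcal/mol; the gap is 3.0 kcal/mol, and the lower barrier is the trifluoromethyl member's.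

The barriers in free energy are 22.1 kcal/mol for the methoxymethyl member and 18.3 kcal/mol for the trifluoromethyl member; the trifluoromethyl member's is the lower by 3.8 kcal/mol.

The change from electronic energy to free energy moves the methoxymethyl member's barrier by +12.4 kcal/mol and the trifluoromethyl member's by +11.6 kcal/mol; taken as the trifluoromethyl member's barrier less the methoxymethyl member's, the gap is -3.0 kcal/mol in electronic energy and -3.8 kcal/mol in free energy, a move of 0.8 kcal/mol.

With 182 pairs of 139 reactions of this class counted, the median size of a barrier's move is 12.2 kcal/mol, that of a gap's move 0.6 kcal/mol; 1.2 kcal/mol or less is the move of eight gaps in ten; counted over the 99 pairs whose gap is called in electronic energy: the same order in free energy in 81, the other order in 1, too close to call in 17; this pair is among those counted.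

If a further pair of this class is in question, the estimate of the gap in free energy is the gap in electronic energy, to within 1.2 kcal/mol in eight cases of ten; against a gap's 0.6 kcal/mol, a barrier's own median move is 12.2 kcal/mol: twice as much or more; these numbers leave aside how near the harmonic treatment comes to the truth.

The gap of this pair moves by 0.8 kcal/mol, which lies within the 1.2 kcal/mol that covers eight cases of ten; and the order stands: the lower barrier is the trifluoromethyl member's in electronic energy and in free energy.

How often such an estimate holds was counted on some computed cases of the class; for further cases it may hold less often.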